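`C1COC([C:4]#[N+:9][S-:5])O1.CC(C)(C)[C:3]#[CH:2]`

One position changes in this series: C4, and the group it carries. The groups tried there are methyl, difluoromethyl, (methoxycarbonyl)methyl, ethyl, cyclobutyl, trifluoromethyl and the ring with two oxygens in `[S-:5][N+:9]#[C:4]C1OCCO1`. Before any energy enters, what has to be known is what the seven reactions have in common. Each starts from a chain of three atoms, C4, N9 and S5, as in `C[C:4]#[N+:9][S-:5]`, and meets the same second molecule, `CC(C)(C)[C:3]#[CH:2]`, whose triple bond joins C3, which carries a carbon with three methyl groups, to C2, which carries a hydrogen. For the methyl group the whole change is `C[C:4]#[N+:9][S-:5].CC(C)(C)[C:3]#[CH:2]>>CC(C)(C)[c:3]1[c:4](C)[n:9][s:5][cH:2]1`. Two bonds form, C4-C3 and S5-C2, and a five-membered ring closes through C4, N9, S5, C2 and C3. C4-N9 and C3-C2 are drawn as triple bonds in the starting molecules and stand inside the ring of the product, `Cc1nscc1C(C)(C)C`.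

Where, then, do the members differ? Always one bond outside the ring, on the atom attached to C4, and that atom is carbon in all seven. The members fall into three sets as drawn. In `FC(F)[C:4]#[N+:9][S-:5]` and `FC(F)(F)[C:4]#[N+:9][S-:5]` fluorine stands on the carbon attached to C4, two atoms of it in the one and three in the other. In `[S-][N+]#CC1OCCO1` and `COC(=O)CC#[N+][S-]` the group holds oxygen: two ring oxygens on the attached carbon in the first, an ester group on the attached carbon in the second. In `CC#[N+][S-]`, `CCC#[N+][S-]` and `[S-][N+]#CC1CCC1` the group is carbon and hydrogen alone, with a four-membered ring in the cyclobutyl case. Whether these sets mean anything for the reaction stays open, and the drawings cannot settle it.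

A claim about bonds on the way needs a measure: the bond orders are of Wiberg's kind, in the IAO basis, at B3LYP-D3(BJ)/def2-SVP. With that measure in hand, where on the path does the transition state stand? The transition state is early in all seven members. Early is only a word, though, and a sceptic wants it in figures. Take the methyl group. C4-C3 stands at 19% of its change in bond order at the transition state of the methyl member, and S5-C2 stands at 21% of its change in bond order. Does one of the two new bonds run ahead of the other? At the transition state of the methyl member, S5-C2 and C4-C3 are about equally far along. One member settles nothing for seven. A second check goes to the trifluoromethyl group. On average the two forming bonds stand at 19% of their change in bond order at the transition state of the trifluoromethyl member, and S5-C2 and C4-C3 are about equally far along at the transition state of the trifluoromethyl member.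

Energies come next, and they need a convention: the level is ωB97M-V/def2-TZVP//B3LYP-D3(BJ)/def2-SVP in the gas phase and the energies are given in electronic energy, unless something else is named; a barrier is counted from the separated molecules. How far apart do the two sides of each reaction lie? In rising order of the reaction energy in electronic energy between the separate, relaxed molecules of the two sides at ωB97M-V/def2-TZVP//B3LYP-D3(BJ)/def2-SVP in the gas phase: the trifluoromethyl member, -94.2 kcal/mol; the difluoromethyl member, -92.8 kcal/mol; the 1,3-dioxolan-2-yl member, -87.0 kcal/mol, and the (methoxycarbonyl)methyl member, -86.1 kcal/mol, about the same; the cyclobutyl member, -82.1 kcal/mol, and the methyl member, -81.8 kcal/mol, and the ethyl member, -81.6 kcal/mol, about the same. That order can now be set beside the three sets made from the drawings.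

Does the barrier have anything to do with this quantity, or is that only a hope? Across the series the barrier in electronic energy above the separated molecules at ωB97M-V/def2-TZVP//B3LYP-D3(BJ)/def2-SVP in the gas phase goes up as the reaction energy in electronic energy between the separate, relaxed molecules of the two sides at ωB97M-V/def2-TZVP//B3LYP-D3(BJ)/def2-SVP in the gas phase goes up. How tight is the relation? A line through the 7 members gives the barrier in electronic energy above the separated molecules at ωB97M-V/def2-TZVP//B3LYP-D3(BJ)/def2-SVP in the gas phase a slope of 0.4 kcal/mol per kcal/mol against the reaction energy in electronic energy between the separate, relaxed molecules of the two sides at ωB97M-V/def2-TZVP//B3LYP-D3(BJ)/def2-SVP in the gas phase, with r squared 0.96 and a scatter of 0.4 kcal/mol. A line drawn through every point has already seen every point, and a sceptic wants a harder test: leave one member out and ask the line to name its barrier. A line against the reaction energy in electronic energy between the separate, relaxed molecules of the two sides at ωB97M-V/def2-TZVP//B3LYP-D3(BJ)/def2-SVP in the gas phase that was fitted without the trifluoromethyl member puts the barrier in electronic energy above the separated molecules at ωB97M-V/def2-TZVP//B3LYP-D3(BJ)/def2-SVP in the gas phase of that member at 11.1 kcal/mol, which came out 0.2 kcal/mol too high.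

Only now do the barriers themselves come in, set by set. With fluorine on the attached carbon, the lowest barriers in electronic energy above the separated molecules at ωB97M-V/def2-TZVP//B3LYP-D3(BJ)/def2-SVP in the gas phase in the series are about the same: 10.9 kcal/mol for the trifluoromethyl member and 11.8 kcal/mol for the difluoromethyl member. For the two groups with oxygen, the barrier in electronic energy above the separated molecules at ωB97M-V/def2-TZVP//B3LYP-D3(BJ)/def2-SVP in the gas phase for the 1,3-dioxolan-2-yl member, 13.4 kcal/mol, is lower than that for the (methoxycarbonyl)methyl member, 14.8 kcal/mol. For two of the groups of carbon and hydrogen, the barrier in electronic energy above the separated molecules at ωB97M-V/def2-TZVP//B3LYP-D3(BJ)/def2-SVP in the gas phase for the ethyl member, 16.1 kcal/mol, and that for the cyclobutyl member, 15.5 kcal/mol, are about the same. The third group of that set has a 16.6 kcal/mol barrier in electronic energy above the separated molecules at ωB97M-V/def2-TZVP//B3LYP-D3(BJ)/def2-SVP in the gas phase for the methyl member. The series spans a range of 5.7 kcal/mol between the lowest and the highest value of the barrier in electronic energy above the separated molecules at ωB97M-V/def2-TZVP//B3LYP-D3(BJ)/def2-SVP in the gas phase in the series.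

And the bond lengths at the transition state? In rising order of the length of C4-C3 at the transition state: the 1,3-dioxolan-2-yl member, 2.40 Å; the (methoxycarbonyl)methyl member, 2.44 Å, and the cyclobutyl member, 2.44 Å, and the ethyl member, 2.45 Å, and the methyl member, 2.45 Å, about the same; the difluoromethyl member, 2.49 Å, and the trifluoromethyl member, 2.49 Å, about the same. Among the seven members, in ten of the fourteen pairs that differ in both, the lower barrier in electronic energy above the separated molecules at ωB97M-V/def2-TZVP//B3LYP-D3(BJ)/def2-SVP in the gas phase goes with the longer C4-C3 distance at the transition state, in the other four with the shorter: the two do not go one way together; in three further pairs the barrier differs though that distance does not. Does the reaction energy go along with the barrier here? Among the seven members, in every pair that differs in both, the lower barrier in electronic energy above the separated molecules at ωB97M-V/def2-TZVP//B3LYP-D3(BJ)/def2-SVP in the gas phase goes with the lower reaction energy between the separate, relaxed molecules of the two sides; in two further pairs the barrier differs though the reaction energy does not.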